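`C/[N:2]=[C:1](\c1cccnc1)[N:8]=[N+:9]=[N-:7]>>C[n:2]1[c:1](-c2cccnc2)[n:8][n:9][n:7]1`

`C/[N:2]=[C:1](\C(F)(F)F)[N:8]=[N+:9]=[N-:7]>>C[n:2]1[c:1](C(F)(F)F)[n:8][n:9][n:7]1`

Read from left to right, both reactions drawn here are of one class: each is an azide-tetrazole ring closure.

The reacting chain is the same in the 3-pyridyl member and the trifluoromethyl member: a methyl group on N2, a double bond from N2 to C1, and a single bond from C1 to N8, the inner nitrogen of the azide unit N8, N9, N7. As drawn, that unit carries a formal positive charge on N9 and a formal negative charge on the terminal N7. In both reactions one new bond forms, N2-N7, between the nitrogen that bears the methyl group and the terminal azide nitrogen; as drawn, no bond breaks. C1-N8 gains double-bond character, and the formal charges of the azide unit are absent from the drawn product. The one group that is changed stands on C1: a 3-pyridyl group in the 3-pyridyl member, a trifluoromethyl group in the trifluoromethyl member. C1 belongs to the new ring and is bonded directly to N2, one end of the new bond. The group therefore sits next to an atom that gains a bond. Each product is a tetrazole, a five-membered ring of four nitrogen atoms and one carbon atom, with the methyl group on a ring nitrogen and the varied group on the ring carbon.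

Either member's barrier starts from the reactant at its lowest located minimum; each structure is the one optimised in the gas phase, with the solvent model added by a single-point calculation; gaps of 1.0 kcal/mol or less are left uncalled; the barriers are given in electronic energy, all of them at B3LYP-D3(BJ)/def2-SVP.

The 3-pyridyl member's barrier stands at 13.0 kcal/mol and the trifluoromethyl member's at 14.6 kcal/mol in the gas phase; the gap is 1.6 kcal/mol, and the lower barrier is the 3-pyridyl member's.

For the 3-pyridyl member the barrier in a conductor-like polarizable continuum model of acetonitrile is 12.6 kcal/mol, for the trifluoromethyl member it is 14.2 kcal/mol: the 3-pyridyl member has the lower barrier, by 1.6 kcal/mol.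

Going from the gas phase to the conductor-like model of acetonitrile, the barrier of the 3-pyridyl member moves by -0.4 kcal/mol, that of the trifluoromethyl member by -0.4 kcal/mol; the gap, the trifluoromethyl member's barrier less the 3-pyridyl member's, stays at +1.6 kcal/mol: unchanged to the tenth.

With 424 pairs of 368 reactions of this class counted, a single barrier moves by a median of 1.0 kcal/mol, the gap of a pair by a median of 0.3 kcal/mol, signs left aside; eight of ten gaps stay within 0.5 kcal/mol; the order that is called in the gas phase, in 82 pairs, stands in the conductor-like model of acetonitrile in 59, is turned round in none and is too close to call in 23; this pair is one of those counted.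

With a further pair of the class in view, what the gap is in the gas phase serves as the estimate in the conductor-like model of acetonitrile, and eight of ten stay within 0.5 kcal/mol of that; a single barrier is another matter: its median move, 1.0 kcal/mol, is at least twice the gap's, 0.3 kcal/mol; these numbers are on the change of medium alone, not on how true the continuum model is.

This pair's gap moves by 0.0 kcal/mol, within the allowance of 0.5 kcal/mol; the order of the two holds, with the 3-pyridyl member the lower in the gas phase as in the conductor-like model of acetonitrile.

How often such an estimate holds was counted on some computed cases of the class; for further cases it may hold less often.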